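Notes to self on the carbon shift in `C=C(C(=O)O)C(O)O`. The forecaster could see the two drawn structures, the list of bonds that change, and the level and medium of the question. It could see no energy, no length and no bond order from the calculation.

What the drawings show is quickly said. The reaction is `C=[C:9]([C:4](O)=[O:1])[CH:3](O)O>>C=[C:9]=[C:4](O)[O:1][CH:3](O)O`. C9 is the substituted carbon of the terminal alkene, and it carries both the acid carbon C4 and the dihydroxymethyl carbon C3. O1 is the carbonyl oxygen on C4. In the step C3-C9 breaks and C3-O1 forms. C4-C9 rises to a double bond, and C4-O1 drops to a single bond. The product `C=[C:9]=[C:4](O)[O:1][CH:3](O)O` has two cumulated double bonds at C9, with a hydroxy group and the new alkoxy group on C4. The reacting atoms C3, C9, C4 and O1 make a ring of four atoms at the transition state.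

Now the forecast. The forecaster reasoned that a shift of carbon around a ring of four atoms would have to pass through a poorly bonded saddle point. It pictured C3 there as a cation-like fragment, only partly attached to either partner. The forecaster thought that the two hydroxy groups on C3 would help the fragment somewhat, and that the lone pair on O1 could reach toward C3. The forecaster judged the cumulated product to be high in energy against the conjugated acid, so it expected the product to sit above the reactant. The forecaster inferred that the saddle point should therefore lie late and look like the product. It expected C3-C9 to be largely broken there, and it expected C3-O1 to be fairly advanced. The forecaster also guessed that the forming bond would be the shorter of the two, since it held that carbon-oxygen bonds are shorter by nature and that the structure would already be product-like. On the barrier it guessed a high value, as would go with a poorly bonded path to a high-lying product.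

Next, the calculation, geometry before energy. For reference, the calculation gives C3-C9 measuring 1.53 Å at the reactant end of the path and C3-O1 measuring 1.45 Å at the product end of the path. The saddle point itself shows C3-O1 at 2.70 Å and C3-C9 at 2.67 Å at the transition state. It has a single imaginary frequency of 261i cm-1, and C3-O1 makes up 82% of the stretching of the two forming and breaking bonds in the imaginary mode.

For the bonding I need a convention: the charges are IAO charges and the bond orders are of Wiberg's kind, in the IAO basis, at B3LYP-D3(BJ)/def2-SVP. The calculation gives a bond order of 0.13 for C3-C9 at the transition state and a bond order of 0.03 for C3-O1. In terms of progress, C3-C9 stands at 86% of its change in bond order, while C3-O1 stands at 3% of its change in bond order. On the sequence, along the path C3-O1 lags behind C3-C9, and the path runs in one stage. Averaged over the pair, the two forming and breaking bonds have made 45% of their change in bond order on average at the transition state. The two bonds inside the acid unit come out with a bond order of 1.20 for C4-C9 and a bond order of 1.58 for C4-O1.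

How cation-like is C3? The calculation gives C3 with a charge of 0.30 e at the reactant end of the path and then C3 with a charge of 0.44 e at the transition state. Its old partner starts as C9 with a charge of -0.07 e at the reactant end of the path and is found as C9 with a charge of -0.34 e at the transition state. The oxygen that receives the fragment is O1 with a charge of -0.57 e.

Now the energies, with the convention stated once: unless something else is named, an energy here is an electronic energy at ωB97M-V/def2-TZVP on geometries from B3LYP-D3(BJ)/def2-SVP in the gas phase, and a barrier is counted from the minimum at the reactant end of the path. Across the methods, the same saddle point gives a barrier in electronic energy above the minimum at the reactant end of the path in the gas phase of 73.5 kcal/mol at B3LYP-D3(BJ)/def2-SVP, 77.5 kcal/mol at M06-2X/def2-TZVP and 76.1 kcal/mol at ωB97M-V/def2-TZVP. For the two ends of the path the calculation gives a reaction energy of 43.0 kcal/mol in electronic energy between the minima at the two ends of the path at ωB97M-V/def2-TZVP//B3LYP-D3(BJ)/def2-SVP in the gas phase.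

Verdicts, item by item. On the height of the climb: the blind forecast of 60.0 kcal/mol for the barrier in electronic energy above the minimum at the reactant end of the path at ωB97M-V/def2-TZVP//B3LYP-D3(BJ)/def2-SVP in the gas phase came out 16.1 kcal/mol too low. On where the saddle point lies along the path: the blind forecast that the transition state would be late does not hold: this is a central transition state. On the breaking bond: the blind forecast of 2.15 Å for C3-C9 at the transition state came out 0.52 Å too short. On the forming bond: the forecast of 1.95 Å for C3-O1 came out 0.75 Å too short.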